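Groups on the reacting atoms first, straight from the drawing: `O=c1o[cH:1][cH:9][cH:3][c:2]1C(F)(F)F.C[C:4]#[C:7]C=O>>C[C:4]1=[C:7](C=O)[C@@:2]2(C(F)(F)F)C(=O)O[C@@H:1]1[CH:9]=[CH:3]2`. The step drawn here, read from left to right, is a Diels-Alder reaction of a 2-pyrone with an alkyne.

The pyrone `O=c1o[cH:1][cH:9][cH:3][c:2]1C(F)(F)F` is a six-membered ring of the ring oxygen, the carbonyl carbon and the four carbons C1, C9, C3 and C2. C2 carries the trifluoromethyl group and sits next to the carbonyl carbon. C1 sits on the ring oxygen and carries one hydrogen. C9 and C3 lie between C1 and C2, with one hydrogen each and no other group.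

The alkyne `C[C:4]#[C:7]C=O` is a chain of four carbons. C4 carries a methyl group, C7 carries the formyl group, and the triple bond C7-C4 joins them. Neither alkyne carbon bears a hydrogen.

C2-C7 forms, joining the carbon with the trifluoromethyl group to the carbon with the formyl group. C1-C4 forms, joining the carbon on the ring oxygen to the carbon with the methyl group. With the pyrone drawn in alternating bonds, C9-C1 drops to a single bond, C2-C3 drops to a single bond, and C3-C9 rises to a double bond. C7-C4 drops to a double bond.

The product `C[C:4]1=[C:7](C=O)[C@:2]2(C(F)(F)F)[CH:3]=[CH:9][C@H:1]1OC2=O` is bridged: a new six-membered carbon ring runs through C1, C4, C7, C2, C3 and C9, and the old ester link of oxygen and carbonyl carbon spans C1 and C2. C2 now bears four carbons, one of them in the trifluoromethyl group. C1 now bears the oxygen, the hydrogen, C9 and C4.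

Gas phase, electronic energies, barriers from the separated molecules; the geometries come from B3LYP-D3(BJ)/def2-SVP. +4.6 kcal/mol: by so much this step's barrier moves from B3LYP-D3(BJ)/def2-SVP, 19.6 kcal/mol, to ωB97M-V/def2-TZVP, 24.2 kcal/mol. Of its class 77 steps are computed alike: for them that move has a median of +4.7 kcal/mol, and eight of ten lie between +4.0 kcal/mol and +8.1 kcal/mol: this step lies inside that span. A next step of this class computed alike: its barrier at B3LYP-D3(BJ)/def2-SVP plus the class's median, give or take 3.4 kcal/mol, is what to expect at ωB97M-V/def2-TZVP: it held in eight of ten or more of these steps. For this step too the sum came within the allowance: 24.3 kcal/mol, 0.1 kcal/mol from its barrier at ωB97M-V/def2-TZVP; with nothing added the two barriers lie 4.6 kcal/mol apart; this step is one of the 77 steps counted.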